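In `[BH3-:9][NH3+:3].C/[N:6]=[CH:2]/c1cccc(F)c1>>[BH2:9][NH2:3].C[NH:6][CH2:2]c1cccc(F)c1`, three hydrogens sit on B9 and three on N3 of the amine borane, and the imine carries a methyl group on N6 and, on C2, a phenyl ring with fluorine meta to C2.

As drawn, from left to right, this step is a transfer of two hydrogens from an amine borane to an imine.

In the amine borane, B9 and N3 are bonded to each other and carry formal charges, negative on B9 and positive on N3. C2 also bears one hydrogen, and C2-N6 is drawn as a double bond. H3 is one of the hydrogens on N3, and H9 is one of those on B9. H3 passes from N3 to N6: H3-N3 breaks and H3-N6 forms. H9 passes from B9 to C2: B9-H9 breaks and H9-C2 forms. C2-N6 drops to a single bond. In the product that contains boron, two hydrogens sit on B9 and two on N3, and neither atom carries a formal charge. The other product is a secondary amine: N6 bears the methyl group, the former H3 and C2, and C2 bears the aryl ring and two hydrogens, one of them the former H9.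

A barrier is counted from the separated molecules; barriers are told in electronic energy, at B3LYP-D3(BJ)/def2-SVP; a solvent model enters by single points alone, on the geometries optimised in the gas phase. This step's barrier is 6.9 kcal/mol in the gas phase and 16.4 kcal/mol in a conductor-like polarizable continuum model of acetonitrile; that makes a shift of +9.5 kcal/mol. In the class as counted, 117 steps, the median shift of the barrier is +9.4 kcal/mol; eight of ten lie between +6.9 kcal/mol and +11.1 kcal/mol; this step is one of the counted; it lies within that span. Should a further step of the class come up, the estimate of the barrier in the conductor-like model of acetonitrile is the value in the gas phase plus 9.4 kcal/mol; that estimate has a margin of 2.5 kcal/mol (so far does the span reach from its median); the margin tells how well the one medium's barrier can stand in for the other's, nothing on the continuum model's accuracy. This step's barrier by the rule is 6.9 kcal/mol plus 9.4 kcal/mol, which is 16.3 kcal/mol, beside 16.4 kcal/mol computed in the conductor-like model of acetonitrile; the two lie 0.1 kcal/mol apart, inside the margin; without the 9.4 kcal/mol of the rule the gap is 9.5 kcal/mol. This step's gas-phase barrier is better taken from ωB97M-V/def2-TZVP, which on the same geometries gives 14.0 kcal/mol.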